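We begin with what the forecaster had on the board: the two structures, the bonds that change, the level and the medium, and no number of the calculation at all. We write the reaction up as it was handed over: `C/[N+:7]([CH2-:1])=[CH:2]\C.C[C:3]#[C:6]c1ccccn1>>C[N:7]1[CH2:1][C:6](c2ccccn2)=[C:3](C)[C@H:2]1C`. The step drawn here, read from left to right, is a 1,3-dipolar cycloaddition of an azomethine ylide to an alkyne. Partner A is `[CH2-:1]/[N+:7](C)=[CH:2]/C`, which bears C1, C2 and N7, and partner B is `C[C:3]#[C:6]c1ccccn1`, which bears C3 and C6.

Let us read the drawing. In partner A, N7 carries a methyl group and stands between C1, a methylene end, and C2, which carries a methyl group of its own. In partner B, a triple bond joins C3, which carries a methyl group, to C6, which carries the pyridine ring. Two bonds form, C2-C3 and C1-C6, so a five-membered ring closes through N7, the C2-N7 double bond becomes a single bond, and the drawn product has a double bond between C3 and C6. What the drawing keeps from us is how high the saddle point lies, how long the two forming bonds are there, and where on the path it sits.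

The forecaster reasoned that partner A would be a high-energy dipole, and it expected the main interaction to be donation from partner A into the empty orbital of partner B. It reasoned that the pyridyl ring on C6 should be the one real acceptor of partner B. The forecaster argued that this ring would lower the empty orbital and concentrate it on the far carbon C3. That should favour attack at C3, and the methyl group on C2 should make that end of partner A the stronger donor. So the forecaster expected C2-C3 to be the more advanced bond. It also thought that the methyl groups on both C2 and C3 would push the two lengths back toward each other. The forecaster concluded that C2-C3 should come out somewhat shorter than C1-C6 at the saddle point, and it expected a small gap between them. For the height, it reasoned that an unstabilized dipole and a strongly exothermic ring closure should mean a low barrier. The transition state should then sit early on the path, with both forming bonds still long.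

Now we turn to the calculation. The level is ωB97M-V/def2-TZVP//B3LYP-D3(BJ)/def2-SVP in the gas phase, the energies are given in electronic energy and a barrier is counted from the separated molecules, unless something else is named.

We start with the height of the saddle point. The calculation offers a barrier of 3.9 kcal/mol at ωB97M-V/def2-TZVP//B3LYP-D3(BJ)/def2-SVP in the gas phase, in electronic energy, above the complex of the two partners. From the other starting point, the same saddle point comes out at a barrier of -2.2 kcal/mol at ωB97M-V/def2-TZVP//B3LYP-D3(BJ)/def2-SVP in the gas phase, in electronic energy, above the separated molecules. The blind forecast of 11.0 kcal/mol for the barrier in electronic energy above the separated molecules at ωB97M-V/def2-TZVP//B3LYP-D3(BJ)/def2-SVP in the gas phase turned out 13.2 kcal/mol too high. The separated molecules first bind to a complex that lies 6.1 kcal/mol below them; the saddle point lies above that complex and below the separated molecules: hence the minus sign.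

Next we go to the geometry of the saddle point, one forming bond at a time. The optimised structure has C2-C3 measuring 2.46 Å at the transition state. The forecast of 2.25 Å for C2-C3 turned out 0.21 Å too short. The second forming bond appears as C1-C6 measuring 2.61 Å. The forecast of 2.45 Å for C1-C6 turned out 0.16 Å too short. For scale, the finished ring has C2-C3 measuring 1.54 Å at the product end of the path and C1-C6 measuring 1.52 Å.

What does it cost to bring the partners into the shape of the saddle point? The electronic distortion energy of partner A at B3LYP-D3(BJ)/def2-SVP in the gas phase, 4.2 kcal/mol, is smaller than that of partner B, 5.9 kcal/mol. Against that cost stands an electronic interaction energy of -15.8 kcal/mol between the two distorted partners at the transition state at B3LYP-D3(BJ)/def2-SVP in the gas phase.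

Let us look at the electrons next. Charges are IAO charges and bond orders are Wiberg bond orders in the IAO basis, at B3LYP-D3(BJ)/def2-SVP. Between the partners, partner A has given up 0.21 e of charge at the transition state, and partner B has taken up 0.21 e of charge at the transition state. The forming bonds show a bond order of 0.21 for C2-C3 at the transition state and a bond order of 0.14 for C1-C6. The bonds that the partners bring along carry a bond order of 1.31 for C2-N7, a bond order of 2.53 for C3-C6 and a bond order of 1.38 for C1-N7. Along the path the bonds change in one stage.

How far have the new bonds come? C2-C3 has covered 20% of the way to its product bond order at the transition state, and C1-C6 has covered 13% of the way to its product bond order. The two forming bonds have made 16% of their change in bond order on average.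

That leaves the place of the saddle point on the path. The blind forecast that the transition state would be early holds: the transition state is early.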